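`Br[C:4]#[N+:6][O-:1].c1coc([CH:9]=[O:5])n1`

What happens between this bromo nitrile oxide and the oxazole aldehyde, and how far does its barrier depend on the calculation behind it?

Bromine sits directly on C4 of `[O-][N+]#CBr`, and the oxazole ring sits directly on C9 of `O=Cc1ncco1`. The whole change as drawn, with its atoms labelled, is `Br[C:4]#[N+:6][O-:1].c1coc([CH:9]=[O:5])n1>>Br[C:4]1=[N:6][O:1][C@H:9](c2ncco2)[O:5]1`. The step drawn here, read from left to right, is a 1,3-dipolar cycloaddition of a nitrile oxide to a carbonyl group.

Take the nitrile oxide first. Its chain runs from bromine through C4 to N6 and on to O1. C4 and N6 are joined by a triple bond, N6 carries the formal positive charge and O1 carries the formal negative charge. In the aldehyde, C9 carries one hydrogen, a double bond to O5, and the ring carbon that stands between the oxygen and the nitrogen of the oxazole. No atom of that oxazole ring carries a label.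

Two bonds form, and each joins an end of the nitrile oxide to an end of the carbonyl group. C4-O5 forms between the nitrile carbon and the carbonyl oxygen. O1-C9 forms between the nitrile oxide oxygen and the carbonyl carbon. C4-N6 drops to a double bond, and O5-C9 drops to a single bond. The new ring holds five atoms: C4, N6, O1, C9 and O5. In it C4 bears the bromine, a double bond to N6 and a single bond to O5. C9 bears a hydrogen and the oxazole ring, stands between O1 and O5, and is drawn as a stereocentre of one configuration. The drawing of the product carries no formal charges.

The geometries come from B3LYP-D3(BJ)/def2-SVP; the barriers, electronic energies in the gas phase, count from the separated molecules. 8.7 kcal/mol at B3LYP-D3(BJ)/def2-SVP, 11.1 kcal/mol at ωB97M-V/def2-TZVP: this step's barrier moves by +2.4 kcal/mol between the two. Of its class 42 steps are computed alike: for them that move has a median of +2.0 kcal/mol, and eight of ten lie between +1.5 kcal/mol and +2.7 kcal/mol: this step lies inside that span. A next step of this class computed alike: its barrier at B3LYP-D3(BJ)/def2-SVP plus the class's median, give or take 0.7 kcal/mol, is what to expect at ωB97M-V/def2-TZVP: it held in eight of ten or more of these steps. On this step itself 8.7 kcal/mol with the median added gives 10.7 kcal/mol, 0.4 kcal/mol from the 11.1 kcal/mol at ωB97M-V/def2-TZVP: within that allowance; with nothing added the two barriers lie 2.4 kcal/mol apart; this step is itself among the 42 steps counted.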